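How far along its path does the saddle point lie in this step, `Br[C:7]#[N+:1][O-:9].COc1ccc(C[C:2]#[CH:5])cc1>>COc1ccc(C[c:2]2[c:7](Br)[n:1][o:9][cH:5]2)cc1`, and does that go with other steps of its kind?

Two bonds have to be made, C7-C2 and O9-C5, and none has to be broken outright. As drawn, from left to right, this step is a 1,3-dipolar cycloaddition of a nitrile oxide to an alkyne.

Let us read the rest off the structures slowly, one molecule at a time, and then look at what they become.

The nitrile oxide is `[O-:9][N+:1]#[C:7]Br`. Its three reacting atoms stand in a row: C7 is joined to N1 by a triple bond, and N1 is joined to O9. As drawn, N1 carries the formal positive charge and O9 the formal negative one. The only substituent is a bromine atom, and it sits on C7. N1 and O9 carry no group at all.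

The alkyne is `[CH:5]#[C:2]Cc1ccc(OC)cc1`. Its reacting atoms are C2 and C5, joined by a triple bond. C5 is the terminal carbon and bears a hydrogen atom. C2 bears a methylene group, and that methylene links it to a benzene ring. The ring has a methoxy group para to the methylene. So the benzene ring stands one carbon away from the reacting atoms, and the two alkyne carbons bear different groups.

Now look at how the two molecules are joined. C7-C2 forms between the carbon that bears the bromine and the carbon that bears the methylene. O9-C5 forms between the oxygen and the carbon that bears the hydrogen.

The product is `COc1ccc(C[c:2]2[cH:5][o:9][n:1][c:7]2Br)cc1`, and it has a five-membered ring with a nitrogen and an oxygen as neighbours. Walk round that ring: C2 to C7, C7 to N1, N1 to O9, O9 to C5, and C5 back to C2. C7 still bears the bromine, C5 its hydrogen, and C2 the methylene with the substituted benzene ring. C7-N1 and C2-C5, both triple bonds as drawn in the reactants, are now ring bonds.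

At the saddle point, the reacting atoms form a ring of five atoms: C7, N1, O9, C5 and C2.

How far a bond has come means the share that it has made of its change in Wiberg bond order between the path's two ends; energies are electronic, at B3LYP-D3(BJ)/def2-SVP, in the gas phase, counted from the complex of the two partners. 13.9 kcal/mol is the barrier, -81.3 kcal/mol the reaction energy. The saddle point in numbers: C7-C2 2.29 Å (bond order 0.23) and O9-C5 2.33 Å (bond order 0.20). The 129 steps of its class, computed alike, have a median of 18% for how far the two forming bonds have come at the saddle point, and eight of ten lie between 16% and 20%; here it is 18% on the mean: this step lies inside that span. Up to a reaction energy of -76.2 kcal/mol, their median, these steps make up the more downhill half, with saddle points at a median of 17%; the other half at 19%: in this class the bonds have come less far at the saddle points of the more downhill steps; this step is of the more downhill half. Taken class by class, 154 classes computed alike: the classes' saddle points lie at a median of 26% in the third with the most downhill median reaction energies (-108.0 kcal/mol to -35.0 kcal/mol), 39% in the middle third, 51% in the third at the uphill end (-10.0 kcal/mol to +38.3 kcal/mol); this step's class, at -76.2 kcal/mol, belongs to the first third; for related steps textbooks know this direction, the more downhill the earlier the saddle point, as the Hammond postulate. Eight of ten or more of the steps of this step's class keep within 2 points of its median; allow for as much on a next step of the class; less far the more downhill that next step is.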